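`O=[C:9]1[O:6][C@@H:5]2[CH:7]=[CH:4][C@@:11]1(Cl)[CH:8]=[C:3]2c1cccs1>>O=[C:9]=[O:6].Cl[c:11]1[cH:4][cH:7][cH:5][c:3](-c2cccs2)[cH:8]1`

`CO[C@:11]12[CH:4]=[CH:7][C@H:5]([O:6][C:9]1=O)[C:3](c1cccs1)=[CH:8]2>>CO[c:11]1[cH:4][cH:7][cH:5][c:3](-c2cccs2)[cH:8]1.O=[C:9]=[O:6]`

One class holds both reactions shown: taken from left to right as drawn, either one is a retro-Diels-Alder loss of carbon dioxide from the bicyclic adduct of a 2-pyrone and an alkyne.

The chloro member and the methoxy member share one skeleton and one set of bond changes. On the left-hand side of each stands a single molecule: a six-membered carbon ring, C11, C4, C7, C5, C3 and C8, with double bonds at C4-C7 and C8-C3. A lactone bridge, C9 with its carbonyl oxygen and then O6, spans this ring from C11 to C5. C3 carries a thiophene ring. On the right-hand side stand two molecules: carbon dioxide, made up of C9, O6 and the carbonyl oxygen, and a benzene ring made up of the six ring carbons. Two bonds break, C11-C9 and C5-O6, and the bridge is gone from the ring. O6-C9 rises to a double bond. C11-C4, C11-C8, C7-C5 and C5-C3, drawn single on the left, are bonds of the benzene ring on the right, and so are C4-C7 and C8-C3, drawn double on the left.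

The one group that changes is the substituent on C11: a chlorine atom in the chloro member, and a methoxy group, bound through its oxygen, in the methoxy member. On the left-hand side this group sits on C11, an atom whose bond to C9 breaks. On the right-hand side it sits on that same atom, now a carbon of the benzene ring, with C8 between it and C3, the carbon bearing the thiophene ring.

The same structures, those optimised at B3LYP-D3(BJ)/def2-SVP, are used at both levels; right-hand side less left-hand side, taken between the separate, relaxed molecules of the two sides: that is either member's reaction energy; gas phase and electronic energy are common to the four reaction energies; reaction energies are ranked with their signs, the more negative being the lower, and not ranked at 1.0 kcal/mol or less apart.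

At B3LYP/def2-SVP, -56.8 kcal/mol is computed as the reaction energy of the chloro member, -58.0 kcal/mol as that of the methoxy member; the methoxy member's reaction energy is the lower of the two, by 1.2 kcal/mol.

The reaction energies at B3LYP-D3(BJ)/def2-SVP are -50.8 kcal/mol (the chloro member) and -51.9 kcal/mol (the methoxy member); the methoxy member's reaction energy is the lower of the two, by 1.1 kcal/mol.

The difference, the methoxy member's reaction energy less the chloro member's, is itself a reaction energy: that of a formal exchange, the methoxy member's reaction run forwards and the chloro member's run backwards.

Between B3LYP/def2-SVP and B3LYP-D3(BJ)/def2-SVP the shifts in reaction energy are +6.0 kcal/mol for the chloro member, +6.1 kcal/mol for the methoxy member; the difference reads -1.2 kcal/mol at B3LYP/def2-SVP and -1.1 kcal/mol at B3LYP-D3(BJ)/def2-SVP and so changes by 0.1 kcal/mol.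

From 247 reactions of this class 329 pairs were formed and counted: by size, reaction energies shift by 5.8 kcal/mol in the median and differences change by 0.2 kcal/mol; eight in ten differences change by no more than 0.4 kcal/mol; of 251 pairs with a lower member at B3LYP/def2-SVP, that member is still the lower at B3LYP-D3(BJ)/def2-SVP in 239, the other one in none, and the call is too close in 12; this pair is one of the pairs counted for the class.

Given a further pair from this class, the difference at B3LYP/def2-SVP serves as the estimate at B3LYP-D3(BJ)/def2-SVP, to within 0.4 kcal/mol eight times out of ten; in 239 of the 251 ranked pairs the lower member stays the same; a difference changes by 0.2 kcal/mol in the median, a reaction energy on its own shifts by 5.8 kcal/mol: at least twice as much; what is measured is the change of level, not the error of either level.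

The rule, applied to this pair, misses by 0.1 kcal/mol, within the 0.4 kcal/mol allowed; at B3LYP/def2-SVP as at B3LYP-D3(BJ)/def2-SVP, the lower reaction energy belongs to the methoxy member.

How often such an estimate holds was counted on some computed cases of the class; for further cases it may hold less often.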